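Student: What can I read off this nitrone and this alkyne, and which bonds change between them?

Tutor: Look at the groups on the reacting atoms in the step as drawn, `COC(=O)C[N+:6](=[CH2:9])[O-:8].FC[C:5]#[CH:7]>>COC(=O)C[N:6]1[CH2:9][C:5](CF)=[CH:7][O:8]1`. The step drawn here, read from left to right, is a 1,3-dipolar cycloaddition of a nitrone to an alkyne. In the nitrone, N6 carries the formal positive charge and a methylene group that leads on to the carbonyl carbon of a methyl ester. O8 carries the formal negative charge. C9 is a methylene end with two hydrogens, double-bonded to N6. The alkyne is terminal: C7 bears one hydrogen, and C5 bears a fluoromethyl group. Two new bonds form between the molecules: C9-C5 joins the methylene end of the nitrone to the substituted alkyne carbon, and O8-C7 joins the oxygen to the terminal alkyne carbon. C9-N6 drops to a single bond, and C5-C7 goes from a triple bond to a double bond. N6 and O8 carry no formal charge in the product, a five-membered ring of oxygen, nitrogen and three carbons.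

The barriers told here are electronic energies, all at B3LYP-D3(BJ)/def2-SVP; every structure stays as optimised in the gas phase; a solvent model changes the energy alone; as its zero a barrier has the separated molecules. From the gas phase to a conductor-like polarizable continuum model of toluene this step's barrier goes from 2.7 kcal/mol to 5.3 kcal/mol; that makes a shift of +2.6 kcal/mol. Among the steps counted for the class, 474 in all, the median shift of the barrier is +2.1 kcal/mol; eight of ten lie between +1.3 kcal/mol and +2.7 kcal/mol; this step is one of the counted; it lies within that span. Where a further step of this class comes in, add 2.1 kcal/mol to its barrier in the gas phase to estimate the one in the conductor-like model of toluene, plus or minus 0.8 kcal/mol (so far does the span reach from its median); the margin is on the shift alone, not on how true the continuum model is. This step's barrier by the rule is 2.7 kcal/mol plus 2.1 kcal/mol, which is 4.8 kcal/mol, while the conductor-like model of toluene gives 5.3 kcal/mol, so that 0.5 kcal/mol lies between the two, inside the margin; without the 2.1 kcal/mol of the rule the gap is 2.6 kcal/mol.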